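A: The forecaster could see the drawn structures, the bonds that change, the level and the medium. It could see no number of the calculation. The reaction as drawn is `C/[N:9]=[CH:3]/[N:1]=[C:4](/C)[CH2:7]O>>C[N:9]([CH:3]=[N+:1]=[C-:4]C)[CH2:7]O`.

B: What can anyone read off that drawing?

A: C7 is the methylene carbon with the hydroxyl group, and it sits on C4 at one end of the chain C4, N1, C3, N9. C4 also bears a methyl group, and N9 bears another. In the product C7 sits on N9, so C7-N9 forms and C7-C4 breaks. In the same step C3-N9 drops to a single bond and C3-N1 rises to a double bond. The drawn product has a positive charge on N1 and a negative charge on C4.

B: How did the forecaster reason about the cost of that?

A: The forecaster pictured C7 bridging both ends of the chain at the saddle point. It reasoned that a strong carbon-carbon bond would give way to a weaker carbon-nitrogen bond. It judged that the hydroxyl group on C7 would not ease the shift much. It expected the charges of the product to add to the cost.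

B: And the shape of the saddle point?

A: The forecaster reasoned that the charged product would lie well above the reactant. The forecaster concluded that the saddle point should resemble the product and should be late. It expected C7-N9 to be shorter than C7-C4 there, with C7-C4 considerably stretched.

B: Then let us go to the saddle point itself. What kind of point is it?

A: The calculation locates a saddle point with a single imaginary frequency of 539i cm-1, and the path runs in one stage.

B: Which bonds carry that motion?

A: C7-N9 makes up 71% of the stretching of the two forming and breaking bonds in the imaginary mode, and C7-C4 makes up 29% of the stretching of the two forming and breaking bonds in the imaginary mode.

B: Take the new bond to nitrogen.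

A: C7-N9 measuring 1.45 Å at the product end of the path, and the saddle point has C7-N9 measuring 2.10 Å at the transition state. The forecast of 2.05 Å for C7-N9 was 0.05 Å too short, which counts as a hit.

B: And the carbon-carbon bond?

A: The path opens with C7-C4 measuring 1.53 Å at the reactant end of the path, and the saddle point has C7-C4 measuring 2.63 Å at the transition state. The forecast of 2.20 Å for C7-C4 was 0.43 Å too short.

B: Distances are one description. What does the bonding look like?

A: Charges are IAO charges and bond orders are Wiberg bond orders in the IAO basis, at B3LYP-D3(BJ)/def2-SVP. The saddle point has a C7-N9 bond order of 0.44 at the transition state and a C7-C4 bond order of 0.30. Along the chain it has a C3-N9 bond order of 1.44 and a C3-N1 bond order of 1.37. C7-N9 has covered 44% of the way to its product bond order, and C7-C4 has covered 70% of the way to its product bond order. C7-C4 is further along than C7-N9 at the transition state. The two forming and breaking bonds have made 57% of their change in bond order on average at the transition state, with a synchronicity of 0.77 at the transition state.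

B: Where does that place the saddle point along the path?

A: The blind forecast that the transition state would be late does not hold: this is a central transition state.

B: What do the atoms at the ends of the shift carry?

A: The reactant end has 0.21 e on C4 at the reactant end of the path, and the saddle point has -0.01 e on C4 at the transition state. For the migrating carbon the pair is -0.06 e on C7 at the reactant end of the path and -0.01 e on C7 at the transition state. The nitrogen shows -0.30 e on N9 at the reactant end of the path and -0.30 e on N9 at the transition state.

B: That leaves the energies.

A: What follows is electronic energy at M06-2X/def2-TZVP on geometries from B3LYP-D3(BJ)/def2-SVP in the gas phase wherever nothing else is named, with each barrier counted from the minimum at the reactant end of the path. The step has a reaction energy in electronic energy between the minima at the two ends of the path at M06-2X/def2-TZVP//B3LYP-D3(BJ)/def2-SVP in the gas phase that comes to 42.0 kcal/mol.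

B: And the climb to the saddle point?

A: The calculation gives a 96.6 kcal/mol barrier in electronic energy above the minimum at the reactant end of the path at M06-2X/def2-TZVP//B3LYP-D3(BJ)/def2-SVP in the gas phase. The blind forecast of 52.0 kcal/mol for the barrier in electronic energy above the minimum at the reactant end of the path at M06-2X/def2-TZVP//B3LYP-D3(BJ)/def2-SVP in the gas phase was 44.6 kcal/mol too low.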